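What does this step cost: `n1(c2c(c(C)n1)C(c1cccc(c1)Cl)=NCC(=O)N2)[CH2:7]CCC.C1(=O)[N:8]([O:9])C(c2ccccc12)=O>>CCC[CH:7]n1nc(c2C(=NCC(Nc21)=O)c1cccc(Cl)c1)C.C1(c2ccccc2C([N:8]1[OH:9])=O)=O`? Read the left side. C7 is the butyl carbon bonded to a ring nitrogen, and it carries H7 and the remaining three-carbon chain. That ring has five members, two of them neighbouring nitrogens, and it bears a methyl group. It is fused to a seven-membered ring that holds an amide group and bears a chlorophenyl group. In the phthalimide oxyl, the unpaired electron sits on O9. O9 is bonded to N8, and N8 stands between two carbonyl groups.

This is a hydrogen atom transfer to the phthalimide N-oxyl radical. C7-H7 breaks and H7-O9 forms. On the right side, C7 bears the unpaired electron and O9 bears the former H7.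

What lengths do these two bonds show when H7 stands between C7 and O9? And what becomes of N8-O9, drawn as a single line on both sides? The substrate has a C7-H7 distance of 1.09 Å at the reactant end of the path. With H7 between C7 and O9, the calculation has lengths of 1.22 Å for H7-O9 and 1.32 Å for C7-H7 at the transition state. The hydroxyl group of the product has an H7-O9 length of 0.97 Å at the path's end. Across the three structures, the oxyl side shows N8-O9 at 1.25 Å at the path's start, N8-O9 measuring 1.33 Å at the saddle and N8-O9 measuring 1.36 Å at the end of the path.

Now the opening question: how high is the barrier? For the energies, the zero is the two partners' complex, in gas-phase electronic energy. OrbMol v2 (a neural network potential) provided both energies and geometries. The potential stands in for ωB97M-V with def2-TZVPD. A small network taught on related steps at the potential's target DFT level corrected each electronic energy. The step has a barrier that comes to 25.9 kcal/mol. And where does it finish? The two products come with a 13.8 kcal/mol reaction energy, between the path's two minima, the products lying together as one complex. The barrier starts from one conformer and arrangement of the partners, and a lower one may exist. Zero-point energy is missing from the electronic energies, while a hydrogen moves in this step. The drawing leaves out a hydrogen bond from a hydrogen on nitrogen that stays on its atom to a carbonyl oxygen (two bonds from N8), present at all three points.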